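`N#C[C:9]#[N+:8][O-:1].O=C/[CH:4]=[CH:5]/Cl`

The bonds change within five atoms: O1, N8 and C9 of `N#C[C:9]#[N+:8][O-:1]`, and C4 and C5 of `O=C/[CH:4]=[CH:5]/Cl`. At the saddle point these reacting atoms form a ring of five, with the aldehyde's carbonyl group s-cis to the C4-C5 double bond. Read from the drawn structures, C9-C4 forms and O1-C5 forms. C9-N8 drops to a double bond, and C4-C5 drops to a single bond. C9 carries the cyano group, C4 the aldehyde group, C5 the chlorine. What comes out is `N#C[C:9]1=[N:8][O:1][C@H:5](Cl)[C@H:4]1C=O`, whose ring is closed by the two new bonds.

Before any barrier is quoted, a sceptic asks what kind of number it is. Which energy, which medium, counted from where, and on whose geometries? The convention is this: unless something else is named, an energy here is an electronic energy at B3LYP-D3(BJ)/def2-SVP in the gas phase, and a barrier is counted from the separated molecules. The saddle point and the minima on both sides were optimised at B3LYP-D3(BJ)/def2-SVP; every other level named below is a single point on those geometries.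

How high is the barrier at the geometry's own level? The calculation finds an 11.6 kcal/mol barrier in electronic energy above the separated molecules at B3LYP-D3(BJ)/def2-SVP in the gas phase.

What does that number owe to the dispersion term? Here, at B3LYP-D3(BJ)/def2-SVP, in electronic energy, the D3(BJ) dispersion term lowers the barrier, counted from the separated molecules, by 6.8 kcal/mol.

What does a change of basis set do, with the same dispersion term kept? On those geometries, going from B3LYP-D3(BJ)/def2-SVP to B3LYP-D3(BJ)/6-31G(d)//B3LYP-D3(BJ)/def2-SVP, in electronic energy in the gas phase, lowers the barrier, counted from the separated molecules, by 1.7 kcal/mol.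

And what of the two remaining levels, each with its own basis set? For one of them, going from B3LYP-D3(BJ)/def2-SVP to ωB97X-D/6-311+G(d,p)//B3LYP-D3(BJ)/def2-SVP, in electronic energy in the gas phase, raises the barrier, counted from the separated molecules, by 4.7 kcal/mol. For the other, going from B3LYP-D3(BJ)/def2-SVP to ωB97M-V/def2-TZVP//B3LYP-D3(BJ)/def2-SVP, in electronic energy in the gas phase, raises the barrier, counted from the separated molecules, by 3.4 kcal/mol.

Now the barriers themselves, in the same order. With the dispersion term left out, the same geometries yield an 18.4 kcal/mol barrier in electronic energy above the separated molecules at B3LYP/def2-SVP//B3LYP-D3(BJ)/def2-SVP in the gas phase. With the other basis set there is a 10.0 kcal/mol barrier in electronic energy above the separated molecules at B3LYP-D3(BJ)/6-31G(d)//B3LYP-D3(BJ)/def2-SVP in the gas phase. Next stands a 16.3 kcal/mol barrier in electronic energy above the separated molecules at ωB97X-D/6-311+G(d,p)//B3LYP-D3(BJ)/def2-SVP in the gas phase. The remaining level, on the same geometries, gives a 15.0 kcal/mol barrier in electronic energy above the separated molecules at ωB97M-V/def2-TZVP//B3LYP-D3(BJ)/def2-SVP in the gas phase.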